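`C[C:8]#[N+:1][C-:3](c1ccc(Cl)cc1)[CH:7]=[CH2:9]`

What has to be made and broken among C8, N1, C3, C7 and C9 in `C[C:8]#[N+:1][C-:3](c1ccc(Cl)cc1)[CH:7]=[CH2:9]>>C[C:8]1=[N:1][C:3](c2ccc(Cl)cc2)=[CH:7][CH2:9]1`? As drawn, from left to right, this step is a 1,5-electrocyclisation of a C-vinyl nitrile ylide. You make one new bond, C8-C9, and you break no bond outright. What are you starting from? The left side, `[CH2:9]=[CH:7][C-:3]([N+:1]#[C:8]C)c1ccc(Cl)cc1`, is an open-chain molecule with a formal plus charge on N1 and a formal minus charge on C3, and a triple bond joins C8 and N1. The vinyl group on C3 is made of C7 and C9, with C9 as its methylene end. A methyl group sits on C8, and a para-chlorophenyl group sits on C3. And the right side? `C[C:8]1=[N:1][C:3](c2ccc(Cl)cc2)=[CH:7][CH2:9]1` is a neutral molecule whose new ring has five atoms, four carbons and one nitrogen. The formal charges on N1 and C3 are gone. What happens to the multiple bonds? C8-N1 goes from a triple to a double bond, C7-C9 drops to a single bond, and C3-C7 rises to a double bond. Now count the neighbours at the two ends of the new bond: C8 goes from two non-hydrogen neighbours to three, and C9 goes from one to two. Throughout this class one molecule becomes another; the level is B3LYP-D3(BJ)/def2-SVP in the gas phase, for geometries and harmonic frequencies too; both reaction energies are differences between the reactant and the product, each at its lowest located minimum, product side less reactant side; each species counts as an ideal gas at 1 atm, 298.15 K. For this step the calculation gives a reaction energy of -43.2 kcal/mol in electronic energy and of -39.8 kcal/mol in free energy: its correction is +3.4 kcal/mol. The correction splits into +0.9 kcal/mol from zero-point energy and thermal enthalpy and +2.5 kcal/mol from the entropy term. Over 14,077 computed steps of every class in which one molecule becomes another (up to 26 non-hydrogen atoms), the correction has a median of 0.0 kcal/mol, and four in five lie between -1.7 kcal/mol and +2.8 kcal/mol; where no class is known, nothing is added to the electronic reaction energy; keep a margin of 2.8 kcal/mol. The 99 steps counted for this class have their median correction at +3.4 kcal/mol, and four in five of the corrections lie between +2.6 kcal/mol and +4.0 kcal/mol; this step's own correction lies inside that range. Knowing the class sharpens the estimate: add 3.4 kcal/mol to the electronic reaction energy of a further step to reach the one in free energy, margin 0.8 kcal/mol, as far as that range reaches from the median; the two margins come from how far the corrections scatter; the error of the level itself is in neither. Here the rule by the count of molecules leaves -43.2 kcal/mol as it stands, and the calculation gives -39.8 kcal/mol: a gap of 3.4 kcal/mol, outside that rule's margin of 2.8 kcal/mol. The class's rule on this step: -43.2 kcal/mol plus 3.4 kcal/mol gives -39.8 kcal/mol, which is the computed value to the tenth; of the two the class's rule lands nearer. This step's electronic reaction energy is better taken from ωB97M-V/def2-TZVP, which on the same geometries gives -52.4 kcal/mol.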